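`COC[C:8]1=[CH:7][C:1](=O)[C@H:2]1[Si](C)(C)C>>COC/[C:8]([CH:7]=[C:1]=O)=[CH:2]/[Si](C)(C)C`

`CC(=O)[C:8]1=[CH:7][C:1](=O)[C@@H:2]1[Si](C)(C)C>>CC(=O)/[C:8]([CH:7]=[C:1]=O)=[CH:2]/[Si](C)(C)C`

The two reactions shown share their class: either one, taken from left to right as drawn, is an electrocyclic ring opening of a cyclobutenone to a vinylketene.

Common to both reactions is the ring on the left-hand side, four carbon atoms in the sequence C1, C2, C8, C7. C1 carries the ketone oxygen, C2 carries a hydrogen and the trimethylsilyl group, C7 carries a hydrogen, and C7 and C8 share the ring's double bond. The right-hand side of each reaction is an open chain. The C1-C2 bond breaks, and the ring is gone with it. C1-C7 rises to a double bond, and C1 then carries two double bonds, one to oxygen and one to C7, as the ketene end of the chain. C8-C2 rises to a double bond, which places the trimethylsilyl group on an alkene carbon. C7-C8 drops to a single bond. The one group that is changed stands on C8. In the methoxymethyl member, its methylene carbon is bonded to C8 and bears the methoxy oxygen. In the acetyl member, its carbonyl carbon is bonded to C8 and bears the group's oxygen and a methyl. On both sides of each reaction the group sits directly on C8, an atom whose bonds to C7 and C2 change: a ring carbon on the left-hand side, and on the right-hand side the alkene carbon that also bears the chain through C7 to C1.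

For both members the reaction energy is taken between the reactant and the product, each at its lowest located minimum, right-hand side less left-hand side; the structures of reactants and products were optimised once, at B3LYP-D3(BJ)/def2-SVP, and their harmonic frequencies come from that level too; the four reaction energies are computed at B3LYP-D3(BJ)/def2-SVP for the gas phase; lower means further towards the negative; at 1.0 kcal/mol or less apart, two reaction energies are too close to call; free energy is meant at 298.15 K, with each molecule as an ideal gas at 1 atm.

In electronic energy, -3.9 kcal/mol is computed as the reaction energy of the methoxymethyl member, -3.8 kcal/mol as that of the acetyl member; the two differ by 0.1 kcal/mol: too close to call.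

The methoxymethyl member has a reaction energy of -5.9 kcal/mol in free energy, the acetyl member one of -4.6 kcal/mol, so that the methoxymethyl member lies 1.3 kcal/mol lower.

The difference, the acetyl member's reaction energy less the methoxymethyl member's, is what a formal exchange would cost or give: the acetyl member's reaction forwards together with the methoxymethyl member's backwards.

Between electronic energy and free energy the shifts in reaction energy are -2.0 kcal/mol for the methoxymethyl member, -0.8 kcal/mol for the acetyl member; that takes the difference from +0.1 kcal/mol to +1.3 kcal/mol: a change of 1.2 kcal/mol.

In this class, where 275 pairs of 256 reactions are counted, 0.5 kcal/mol is the median size of a difference's change, 2.0 kcal/mol that of a reaction energy's shift; in eight pairs out of ten the change is 1.0 kcal/mol or less; for the 198 pairs that can be ranked in electronic energy, the ranking in free energy is the same in 188, reversed in none and too close to call in 10; the pairs counted for the class include this pair.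

On a further pair from this class, the difference in electronic energy is kept as the estimate in free energy, with 1.0 kcal/mol either way covering eight cases out of ten; of the 198 ranked pairs the ranking survives in 188; a difference changes by 0.5 kcal/mol in the median, a reaction energy on its own shifts by 2.0 kcal/mol: at least twice as much; what is measured is the change of the kind of energy, not the error of the harmonic treatment.

This pair: a change of 1.2 kcal/mol in the difference, outside the 1.0 kcal/mol that covers eight pairs in ten; and a ranking is possible in free energy (the methoxymethyl member lower) but not in electronic energy.

How often such an estimate holds was counted on some computed cases of the class; for further cases it may hold less often.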